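Look at which groups sit on the reacting atoms of this step: `COC(=O)[N-:1]/[N+:6](C)=[N:3]/C.C[C:2]#[C:4]C(F)(F)F>>COC(=O)[N:1]1[N:6](C)[N:3](C)[C:4](C(F)(F)F)=[C:2]1C`. As drawn, from left to right, this step is a 1,3-dipolar cycloaddition of an azimine to an alkyne.

What do you have on the left? The azimine `C/[N:3]=[N+:6](\C)[N-:1]C(=O)OC` is an open chain of three nitrogens, N1, N6 and N3. N1 is the end with the formal negative charge, and it bears a methoxycarbonyl group, with the carbonyl carbon directly on the nitrogen. N6, in the middle, carries the formal positive charge and a methyl group. N3, at the other end, bears a methyl group as well and is drawn with a double bond to N6. Its partner is the alkyne `C[C:2]#[C:4]C(F)(F)F`, and you can see two different groups on its triple bond: C2 bears a methyl group and C4 a trifluoromethyl group.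

And on the right? You have one molecule, `COC(=O)[N:1]1[C:2](C)=[C:4](C(F)(F)F)[N:3](C)[N:6]1C`, a neutral five-membered ring of N1, N6, N3, C4 and C2. Which bonds are new? N3-C4 forms, joining the azimine end with the methyl group to the alkyne carbon with the trifluoromethyl group. N1-C2 forms, joining the azimine end with the methoxycarbonyl group to the alkyne carbon with the methyl group. What is gone? As drawn, no bond breaks outright. N3-N6 drops to a single bond, and C4-C2, triple in the alkyne, is a double bond in the ring. The formal charges on N1 and N6 are gone too, and each ring nitrogen now has three single bonds.

A reaction energy is the difference between the separate, relaxed molecules of the two sides; the geometries come from B3LYP-D3(BJ)/def2-SVP and stay the same at both levels; electronic energies in the gas phase are used throughout. This step's reaction energy reads -59.5 kcal/mol at B3LYP/def2-SVP and -68.7 kcal/mol at B3LYP-D3(BJ)/def2-SVP: the reaction energy shifts by -9.2 kcal/mol. In this class, with 413 steps counted, the shift has its median at -8.1 kcal/mol; -9.8 kcal/mol to -6.8 kcal/mol holds eight of ten; this step, one of those counted, lies inside that span. On a further step of the class, the estimate of the reaction energy at B3LYP-D3(BJ)/def2-SVP is the value at B3LYP/def2-SVP less 8.1 kcal/mol, allowing 1.7 kcal/mol, as far as that span reaches from the median; that margin is on the change of level alone. This step by the rule: -59.5 kcal/mol less 8.1 kcal/mol comes to -67.6 kcal/mol, against -68.7 kcal/mol at B3LYP-D3(BJ)/def2-SVP; 1.1 kcal/mol apart, inside the margin. With the geometries unchanged, a better level, ωB97M-V/def2-TZVP, gives this step a reaction energy of -66.7 kcal/mol.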